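Notes to self, reading the groups straight off `[H]/[N:6]=[CH:8]/C(N)[C:3](C)([OH:4])[C:9](C)=O>>C[C:9](=O)[CH:8](C(N)[C:3](C)=[O:4])[NH2:6]` as drawn. C3 is a tertiary alcohol carbon: it bears a methyl group, the hydroxyl group O4-H4 and an acetyl group whose carbonyl carbon is C9, and its fourth neighbour is an unlabelled carbon with one amino group and one hydrogen. That unlabelled carbon is also joined to C8, the carbon of an imine. C8 bears one hydrogen and is double-bonded to N6, and N6 bears one hydrogen. C9 bears its methyl group and its carbonyl oxygen. The whole molecule is an open chain, neutral as drawn.

What is called its class here: steps of two public data sets, computed anew, whose bonds form, break and change in order between the same elements and in the same pattern as this one's.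

One molecule goes in and one isomer of it comes out. C3 and C8 stand one carbon apart, with the unlabelled carbon between them, and that carbon keeps its amino group and its hydrogen on both sides. In this step two things travel: the acetyl group passes from C3 to C8, skipping the carbon between them, and H4 passes from O4 to N6. At the saddle point the reacting atoms form a ring of six atoms, in the sequence C3, C9, C8, N6, H4, O4. C3-C9 breaks and C8-C9 forms, and the acetyl group now stands on C8. O4-H4 breaks and N6-H4 forms, and N6 now bears two hydrogens as an amino group on C8. C8-N6 drops to a single bond, and C8 keeps its own hydrogen. C3-O4 rises to a double bond, and C3, with its methyl group, is now the carbonyl carbon of a second acetyl group.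

Electronic energies in the gas phase, barriers from the minimum at the reactant end of the path; both levels on geometries from B3LYP-D3(BJ)/def2-SVP.

Between M06-2X/def2-TZVP and ωB97M-V/def2-TZVP this step's barrier moves by -0.4 kcal/mol: from 56.6 kcal/mol to 56.2 kcal/mol.

Of its class 31 steps are computed alike: for them that move has a median of -0.4 kcal/mol, and eight of ten lie between -1.3 kcal/mol and +0.8 kcal/mol: this step lies inside that span.

Between M06-2X/def2-TZVP and ωB97M-V/def2-TZVP the class's median move is small, -0.4 kcal/mol: on a next step of this class computed alike it is the allowance that counts: 1.2 kcal/mol around the barrier at M06-2X/def2-TZVP with the median added, as in eight of ten or more of these steps.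

On this step itself 56.6 kcal/mol with the median added gives 56.2 kcal/mol, 0.0 kcal/mol from the 56.2 kcal/mol at ωB97M-V/def2-TZVP: within that allowance; taken as it is, the barrier at M06-2X/def2-TZVP misses that at ωB97M-V/def2-TZVP by 0.4 kcal/mol; this step is itself among the 31 steps counted.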